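`CCOC(=O)[C:7]#[CH:1].C[S:4][OH:5]`

Two bonds have to be made here, C7-S4 and C1-H5, and one has to be broken, O5-H5: `CCOC(=O)[C:7]#[CH:1].C[S:4][OH:5]>>CCOC(=O)[C:7](=[CH2:1])[S@:4](C)=[O:5]`. On the left stands the alkyne `[CH:1]#[C:7]C(=O)OCC`, with the ethyl ester group on C7 and a plain hydrogen on C1. Its partner is the sulfenic acid `C[S:4][OH:5]`: a methyl group on S4, then O5, then H5. On the right stands `[CH2:1]=[C:7](C(=O)OCC)[S@:4](C)=[O:5]`. Reading across a scheme like this, I track where each atom ends up. H5 leaves O5 and ends up on C1. In the drawn product C1 is a methylene end with two hydrogens. S4 ends up on C7, right beside the ester group, and it keeps its methyl group and O5. C1-C7 is drawn triple on the left and double on the right, and S4-O5 single on the left and double on the right.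

As drawn, from left to right, this step is a syn addition of a sulfenic acid to an alkyne over five centres, giving the vinyl sulfoxide.

What I want from the calculation is plain: how high the barrier is, where the transition state sits on the path, and how the three bonds move against each other. Two conventions first. The level is B3LYP-D3(BJ)/def2-SVP in the gas phase, the energies are given in electronic energy and a barrier is counted from the complex of the two partners, unless something else is named. By bond order is meant the Wiberg bond order in the IAO basis, by charge the IAO charge.

Now follow the path from the reactant end. The atoms to watch are H5 on O5, and the pair C7 and S4. 3% into the stretch of the path in which the bonds change, the electronic energy at B3LYP-D3(BJ)/def2-SVP in the gas phase stands at 7.2 kcal/mol above the complex of the two partners; C1-H5 is 2.03 Å long (bond order 0.05), C7-S4 is 2.76 Å long (0.10), O5-H5 is 0.98 Å long (0.81).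

Where on this stretch does the top of the climb come? The transition state lies at 49% of the stretch of the path in which the bonds change. Crossing it means a barrier that comes to 10.4 kcal/mol in electronic energy above the complex of the two partners at B3LYP-D3(BJ)/def2-SVP in the gas phase. Beside that number the calculation sets a barrier that comes to 12.8 kcal/mol in electronic energy above the complex of the two partners at ωB97M-V/def2-TZVP//B3LYP-D3(BJ)/def2-SVP in the gas phase.

How far have the three drawn bonds got at that saddle point? At the transition state the three forming and breaking bonds stand, on average, at 27% of their change in bond order; under 40% counts as early and over 60% as late, so it is early; the per cent of the stretch measures something else, the place on the way.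

Does H5 move in one go, with O5-H5 and C1-H5 changing together, or does one of these bonds change after the other? Along the path O5-H5 and C1-H5 change together. O5-H5 and C1-H5 are about equally far along at the transition state.

And how does C7-S4 stand against those two bonds at the transition state? At the transition state, C7-S4 is further along than C1-H5, and at the transition state, C7-S4 is further along than O5-H5.

At what place on the stretch does each bond reach the midpoint of its change? C7-S4 has made half of its change by 56% of the stretch of the path in which the bonds change, C1-H5 has made half of its change by 67% of that stretch, and O5-H5 has made half of its change by 67% of that stretch. Along the path the bonds change in one stage.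

Past the top, H5 and S4 are the atoms to look at again. 98% into the stretch of the path in which the bonds change, the electronic energy at B3LYP-D3(BJ)/def2-SVP in the gas phase stands at 16.6 kcal/mol below the complex of the two partners; C1-H5 is 1.11 Å long (bond order 0.87), C7-S4 is 1.96 Å long (0.78), O5-H5 is 1.91 Å long (0.06). From the point at 98% of that stretch the energy has 7.2 kcal/mol yet to fall to the minimum at the product end of the path. The calculation gives a reaction energy of -23.8 kcal/mol in electronic energy between the minima at the two ends of the path at B3LYP-D3(BJ)/def2-SVP in the gas phase. The def2-SVP basis is too small for the bonds of oxidised sulfur. B3LYP-D3(BJ)/def2-SVP puts this step's reaction energy too high: on the same geometries ωB97M-V/def2-TZVP gives -31.4 kcal/mol.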